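We begin with the bonds that form and break, and we write the whole step on the board: `[Pd:2]<-1([c:6]2ccc(c(c2-c2cc3cnc(nc3nc2N)N)Br)OC)([Br:1])(<-[CH2:3]=[CH:5]1C#N)<-[C:4]1N(CCN1c1c(cc(cc1C)C)C)c1c(C)cc(cc1C)C>>[Pd:2]1(<-[c:6]2([CH2:3][C@@H:5]1C#N)ccc(OC)c(c2-c1c(nc2nc(N)ncc2c1)N)Br)(<-[C:4]1N(CCN1c1c(C)cc(cc1C)C)c1c(cc(cc1C)C)C)[Br:1]`. In the drawing C6-C3 forms while Pd2-C3 breaks and Pd2-C6 loosens. The source of the energies and geometries is OrbMol v2 (a neural network potential). Looking at the metal in the first drawing, we find the aryl carbon C6 on Pd2, in a ring that also carries a methoxy group, a bromine and a fused diaminopyridopyrimidine. Beside it, acrylonitrile sits side-on through C3 and C5, with the nitrile on C5. The ligands on Pd2 at the start include a dimesityl imidazolidinylidene carbene and bromide. The step is the shift of an aryl carbon from palladium to a bound alkene. In the last drawing, C3 is a methylene joined to C5 and C6, and C5, still carrying the nitrile, is bonded to Pd2. Now we ask what the drawing leaves open. How are the ligands arranged around Pd2? At the start C6 stands across Pd2 from Br1, at the end C5 from C4, and no rearranged form was examined. Does the alkene have to turn before the shift? The alkene starts near the plane of the other ligands, so no turn from an upright form is in the barrier. Does C6 leave the metal once C3 has joined it? At the end C6 still fills a site on Pd2, and the drawing gives this looser hold as an arrow. How far along is each bond at the saddle? We take the new bond first. At the top of the barrier C6-C3 reads 2.03 Å; it is 2.68 Å in the starting form and 1.52 Å in the final form. Next we look at the alkene bond. At the top of the barrier C5-C3 measures 1.42 Å; it is 1.36 Å in the starting form and 1.52 Å in the final form. We turn to the metal and the moving carbons. Pd2-C6 is 2.03 Å in the starting form and 2.11 Å at the top of the barrier, and Pd2-C3 passes from 2.32 Å in the starting form to 2.30 Å at the top of the barrier and to 2.71 Å in the final form. At the top of the barrier Pd2-C5 is 2.12 Å, in the final form 2.06 Å, and the angle C6-Pd2-C5 runs from 106° in the starting form to 90° at the top of the barrier. We finish with the carbene and the bromide. Pd2-C4 passes from 2.05 Å in the starting form to 2.08 Å at the top of the barrier and to 2.13 Å in the final form, and at the top of the barrier Pd2-Br1 reads 2.48 Å; it is 2.53 Å in the starting form and 2.43 Å in the final form. OrbMol v2 imitates ωB97M-V/def2-TZVPD, and a small network trained at this level on like steps corrected its electronic energies. What remains on the board is the energy: how steep is the way up, and how far down does the step end? Counting starts at the first minimum, in gas-phase electronic energy. The step takes a climb of 5.2 kcal/mol to the saddle point. The barrier is that of a single initial conformer. The second minimum sits 20.4 kcal/mol below the first. The other steps of the cycle were not computed.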